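`C[C:4](=O)[O:8]/[CH:5]=[C:2](/CC#N)[C:6](C)=[O:7]>>C[C:4](=O)[O:7]/[C:6](C)=[C:2](/CC#N)[CH:5]=[O:8]`

`C[C:4](=O)[O:8]/[CH:5]=[C:2](/C(F)F)[C:6](C)=[O:7]>>C[C:4](=O)[O:7]/[C:6](C)=[C:2](/C(F)F)[CH:5]=[O:8]`

The two reactions drawn here belong to one class: read from left to right, each is a 1,5-shift of an acyl group between the two oxygens of an enol ester of a 1,3-dicarbonyl compound.

The one change between the two structures sits on C2: the cyanomethyl member carries a cyanomethyl group there, a methylene carbon bearing a cyano group, and the difluoromethyl member carries a difluoromethyl group, one carbon bearing two fluorines and a hydrogen. Everything else is the same in both. Each starting molecule has a double bond between C2 and C5, with C5 bearing one hydrogen and the ester oxygen O8, and O8 is joined to C4, the carbonyl carbon of an acetyl group. C2 also bears a second acetyl group, the ketone carbon C6 with its oxygen O7. In both members, O7-C4 forms and O8-C4 breaks. In the same step, C6-C2 rises to a double bond, C5-O8 rises to a double bond, O7-C6 drops to a single bond and C2-C5 drops to a single bond. The changed group stays on C2, an atom at neither end of O7-C4 or O8-C4. C2 lies two bonds from O7 by way of C6 and two bonds from O8 by way of C5. The products carry the acetyl group on O7, keep the methyl group on C6, and have an aldehyde at C5 with O8 as its oxygen.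

Electronic energy and the gas phase apply to every barrier here; which barrier is the lower is said only for gaps over 1.0 kcal/mol; one set of geometries, from B3LYP-D3(BJ)/def2-SVP, serves both levels; either member's barrier starts from the reactant at its lowest located minimum.

For the cyanomethyl member the barrier at B3LYP-D3(BJ)/def2-SVP is 18.0 kcal/mol, for the difluoromethyl member it is 14.6 kcal/mol; between the two lies a gap of 3.4 kcal/mol, the difluoromethyl member being the lower.

At B3LYP-D3(BJ)/def2-TZVP the barrier is 17.9 kcal/mol for the cyanomethyl member and 15.0 kcal/mol for the difluoromethyl member, a gap of 2.9 kcal/mol with the difluoromethyl member as the lower.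

The barriers move by -0.1 kcal/mol for the cyanomethyl member and by +0.4 kcal/mol for the difluoromethyl member between B3LYP-D3(BJ)/def2-SVP and B3LYP-D3(BJ)/def2-TZVP: the gap (the difluoromethyl member's barrier less the cyanomethyl member's) goes from -3.4 kcal/mol to -2.9 kcal/mol and so moves by 0.5 kcal/mol.

Taking the counted pairs of the class together, 311 pairs of 235 reactions, barriers move by 0.3 kcal/mol in the median, gaps by 0.3 kcal/mol, each taken without its sign; in eight of ten pairs the gap moves by 0.7 kcal/mol at most; where the gap is called at B3LYP-D3(BJ)/def2-SVP, in 175 pairs, the order holds at B3LYP-D3(BJ)/def2-TZVP in 144, turns in none and is too close to call in 31; this pair is one of those counted.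

Turning to a further pair of the class, what the gap is at B3LYP-D3(BJ)/def2-SVP serves as the estimate at B3LYP-D3(BJ)/def2-TZVP, and eight of ten stay within 0.7 kcal/mol of that; a barrier's own median move, 0.3 kcal/mol, does not exceed a gap's 0.3 kcal/mol; what is counted is what the change of level does to a pair's gap, not the error of either level.

This pair's gap moves by 0.5 kcal/mol, within the allowance of 0.7 kcal/mol; and the order stands: the lower barrier is the difluoromethyl member's at B3LYP-D3(BJ)/def2-SVP and at B3LYP-D3(BJ)/def2-TZVP.

How often such an estimate holds was counted on some computed cases of the class; for further cases it may hold less often.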